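`COC(=O)[C:3](C)=[N+:8]=[N-:2].C/[N:1]=[CH:7]/CC(F)(F)F`

Five atoms form the ring in which the bonds change at the saddle point: C3, N8 and N2 from one molecule, N1 and C7 from the other, and you can find each of them in the reaction as drawn: `COC(=O)[C:3](C)=[N+:8]=[N-:2].C/[N:1]=[CH:7]/CC(F)(F)F>>COC(=O)[C@:3]1(C)[N:8]=[N:2][N:1](C)[C@H:7]1CC(F)(F)F`. As drawn, from left to right, this step is a 1,3-dipolar cycloaddition of a diazo compound to an imine. Take the left-hand molecule, `COC(=O)[C:3](C)=[N+:8]=[N-:2]`. What does it hold? A chain of three atoms, with C3 doubly bonded to N8 and N8 doubly bonded to N2; N8 carries a formal positive charge and N2 a formal negative one. C3 bears a methyl group and the ester group, a methyl ester joined through its carbonyl carbon. Now the partner, `C/[N:1]=[CH:7]/CC(F)(F)F`. Its reacting unit is the double bond between C7 and N1. N1 carries a methyl group, and C7 carries one hydrogen and a side chain, a methylene joined to a trifluoromethyl group. Which bonds must change? Two new bonds form, C3-C7 and N2-N1. C3-N8 drops to a single bond, and C7-N1 drops to a single bond. And what is new in the product, `COC(=O)[C@:3]1(C)[N:8]=[N:2][N:1](C)[C@H:7]1CC(F)(F)F`? It has a five-membered ring, and the formal charges on N8 and N2 are gone. C3 now bears C7 beside N8 and its methyl and ester groups, C7 bears C3 beside N1, its hydrogen and its side chain, and N1 bears N2 beside C7 and its methyl group. As drawn, C3 and C7 are both stereocentres. The two barriers told here count from the separated molecules; in this class two molecules meet at the saddle point; all at B3LYP-D3(BJ)/def2-SVP, geometries and harmonic frequencies too, as ideal gases at 298.15 K and 1 atm each. A Gibbs free energy of activation adds to the electronic barrier the changes in zero-point energy, thermal enthalpy and, times minus the temperature, entropy. In electronic energy the barrier is 19.3 kcal/mol, in free energy 34.8 kcal/mol: this step's correction comes to +15.5 kcal/mol. By itself the entropy term is +14.8 kcal/mol: two molecules that moved freely are one unit at the saddle point, and that motion is now vibration. 68 steps counted for the class: a median correction of +14.8 kcal/mol, four in five between +13.8 kcal/mol and +16.0 kcal/mol; this step's correction lies inside that range. The class's lesson for a further step: electronic barrier plus 14.8 kcal/mol for the barrier in free energy; a margin of 1.2 kcal/mol covered at least four in five counted steps. 19.3 kcal/mol plus 14.8 kcal/mol makes 34.1 kcal/mol; computed: 34.8 kcal/mol; the gap, 0.7 kcal/mol, lies inside the margin.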